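The nitrile oxide `C[Si](C)(C)[C:6]#[N+:2][O-:3]` carries a trimethylsilyl group on C6, bound through its silicon atom, and next to C6 stand N2, with a formal positive charge, and O3, with a formal negative charge. The alkyne `CO[C:4]#[CH:1]` carries a methoxy group on C4, bound through its oxygen atom, and one hydrogen on C1. The product as drawn is `CO[c:4]1[c:6]([Si](C)(C)C)[n:2][o:3][cH:1]1`. As drawn, from left to right, this step is a 1,3-dipolar cycloaddition of a nitrile oxide to an alkyne.

In the nitrile oxide, a triple bond joins C6 to N2 and a single bond joins N2 to O3. In the alkyne, a triple bond joins C4 to C1. The product is one molecule with a five-membered ring, whose atoms run O3, N2, C6, C4, C1. Two bonds are new on the product side: C6-C4 forms between the carbon bearing silicon and the carbon bearing the methoxy group, and O3-C1 forms between the oxygen of the nitrile oxide and the carbon bearing hydrogen. As drawn, no bond is gone outright: C6-N2 and C4-C1, triple on the reactant side, each appear as a double bond of the ring in its alternating drawing. The formal charges on N2 and O3 are absent from the product. The trimethylsilyl and methoxy groups end up on neighbouring ring carbons.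

A reaction energy is the difference between the separate, relaxed molecules of the two sides; electronic energies in the gas phase are used throughout; one set of geometries, optimised at B3LYP-D3(BJ)/def2-SVP, serves both levels. From B3LYP-D3(BJ)/def2-SVP to B3LYP-D3(BJ)/def2-TZVP this step's reaction energy goes from -71.9 kcal/mol to -65.2 kcal/mol; the shift is +6.7 kcal/mol. Within the class, over 231 counted steps, the median shift is +6.5 kcal/mol and eight of ten fall between +5.4 kcal/mol and +7.7 kcal/mol; this step, one of those counted, lies inside that span. With a further step of this class in hand, the reaction energy at B3LYP-D3(BJ)/def2-TZVP is estimated as the one at B3LYP-D3(BJ)/def2-SVP plus 6.5 kcal/mol, allowing 1.2 kcal/mol, that span's farthest reach from its median; such a margin covers the move from one level to the other and says nothing of the error left at the second. Applied to this step, the rule turns -71.9 kcal/mol into -65.4 kcal/mol (plus 6.5 kcal/mol), against -65.2 kcal/mol at B3LYP-D3(BJ)/def2-TZVP; the difference, 0.2 kcal/mol, is inside the margin.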